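On the left of `COC(=O)c1ccc([SiH2:6][C:3](C)=[O:2])cc1>>COC(=O)c1ccc([SiH2:6][O:2][C:3]C)cc1`, Si6 carries two hydrogens and a benzene ring, and C3 carries a methyl group and a double bond to O2.

As drawn, from left to right, this step is a 1,2-shift of silicon from carbon to oxygen in an acylsilane.

What is the molecule on the left? Si6 and C3 are bonded directly, and C3 is a carbonyl carbon whose O2 has no other partner. The benzene ring bears a methyl ester on the carbon opposite the one bonded to Si6. That ester is a second carbonyl group in the molecule, and its atoms carry no labels in the reaction.

Which bonds change? Si6-O2 forms and Si6-C3 breaks: Si6 passes from C3 to O2. C3-O2 drops to a single bond.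

What stands on the right? O2 is now bonded to both Si6 and C3, which makes it the oxygen of a siloxy group. C3 has two bonds, one to O2 and one to the methyl group. It carries no hydrogen and no formal charge, and the product is a siloxycarbene with C3 as its carbene carbon.

Every barrier here is an electronic energy at B3LYP-D3(BJ)/def2-SVP; a solvent model enters by single points alone, on the geometries optimised in the gas phase; barriers are heights above the reactant at its lowest located minimum.

From the gas phase to a conductor-like polarizable continuum model of toluene this step's barrier goes from 35.0 kcal/mol to 35.6 kcal/mol, and the shift is +0.6 kcal/mol.

Looking at all 105 counted steps of this class, eight of ten shifts lie from +0.1 kcal/mol to +0.9 kcal/mol, around a median of +0.5 kcal/mol; this step, itself counted, lies within that span.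

Where a further step of this class comes in, add 0.5 kcal/mol to its barrier in the gas phase to estimate the one in the conductor-like model of toluene, plus or minus 0.4 kcal/mol, the farthest that the span runs from its median; the margin speaks of the shift alone and leaves open whether the continuum model is right; more than half of the median shift is margin here (0.4 kcal/mol of 0.5 kcal/mol): the direction carries to a further step, the size much less so.

With this step's own numbers the rule reads 35.0 kcal/mol plus 0.5 kcal/mol, or 35.5 kcal/mol, and the calculation in the conductor-like model of toluene has 35.6 kcal/mol; the gap, 0.1 kcal/mol, lies inside the margin; with nothing added the gap would be 0.6 kcal/mol. B3LYP-D3(BJ)/def2-SVP puts this step's gas-phase barrier too high: on the same geometries ωB97M-V/def2-TZVP gives 27.3 kcal/mol.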